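The structures as drawn are `O(c1ccc(cc1)[C@@H]1[C@@H]([CH:7]=[CH2:5])OC(=O)N1)C.[N+:9]([O-:1])#[C:2]C1CCCCC1>>C1CCCCC1[C:2]1[CH2:5][C@@H:7]([O:1][N:9]=1)[C@@H]1[C@@H](c2ccc(OC)cc2)NC(=O)O1`. C5 is a terminal methylene end with no substituent, and C7 is its neighbour, bonded to a ring carbon that bears the ring oxygen of a cyclic carbamate. The next carbon of that ring carries a methoxyphenyl group. On the other partner, C2 carries a cyclohexyl group and is bonded to N9, which bears a formal positive charge, while O1 bears a formal negative charge. The reaction is a cycloaddition of a nitrile oxide to a terminal alkene. C5-C2 and C7-O1 form, and C5-C7 falls to a single bond. C2-N9 is drawn triple in the reactant and double in the product, and a new five-membered ring stands in the product.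

The forecaster saw the drawings, the changing bonds, the method and the questions, and no number. The forecaster pictured an early and moderately asynchronous transition state. It reasoned that carbon-carbon overlap at the open methylene end would supply the early bonding. The forecaster argued that the substituent on C7 would keep C7-O1 the longer of the two forming bonds. It assumed that the oxygen end of the dipole would bond at a greater distance in an early transition state. The forecaster judged that bending the nitrile oxide at C2 and at nitrogen would be the main cost of the barrier. It expected part of the attraction between the partners to be lost at the transition state, which should raise the barrier somewhat.

How far apart are the reacting atoms at the saddle point? The optimised structure shows lengths of 2.18 Å for C5-C2 and 2.26 Å for C7-O1 at the transition state. The forecast of 2.25 Å for C5-C2 ended up 0.07 Å too long. On the carbon-oxygen contact, the forecast of 2.45 Å for C7-O1 turned out 0.19 Å too long. The finished ring has a C5-C2 length of 1.51 Å at the end of the path and C7-O1 measuring 1.44 Å in the path's last minimum.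

And how much bonding do these distances carry? Charges and Wiberg bond orders are those of GFN2-xTB. The two new contacts stand at a C5-C2 bond order of 0.26 in the transition state and a C7-O1 bond order of 0.19. The alkene carbons show a C5-C7 bond order of 1.70, and the nitrile oxide shows a C2-N9 bond order of 2.12 and an N9-O1 bond order of 1.35.

How high is the step, and where does it finish?

The origin of the structures and energies is a neural network potential, OrbMol v2. The potential aims to copy ωB97M-V/def2-TZVPD. A small network trained on related steps at the potential's target DFT level corrected geometries and energies alike. In what comes next, barriers are counted from the partners' complex, in gas-phase electronic energy. The computation returns a barrier of 21.0 kcal/mol. The blind guess of 15.0 kcal/mol for the barrier lay 6.0 kcal/mol too low. On the product side stands a reaction energy of -41.4 kcal/mol, from one end of the path to the other. The start is one located arrangement of the partners, in one conformer, which need not be the lowest.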